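Look at the step on the board and start with what sits on the reacting atoms: `COC(=O)c1ccc([C:5]#[N+:3][N-:2][CH:8]=[CH2:4])cc1>>COC(=O)c1ccc([C:5]2=[N:3][N:2]=[CH:8][CH2:4]2)cc1`. C5 carries a benzene ring, and that ring holds an ester group para to C5. C8 carries one hydrogen and C4 carries two, which makes C4 the methylene end of the vinyl group on N2. The chain runs C5, N3, N2, C8, C4, with a formal plus charge on N3 and a formal minus charge on N2.

The step drawn here, read from left to right, is a 1,5-electrocyclisation of an N-vinyl nitrile imine.

What has to change? One bond forms, C5-C4, and it joins the two ends of the chain. The product is a five-membered ring. As drawn, C5-N3 goes from triple to double, N2-C8 rises to a double bond, and C8-C4 drops to a single bond. You now have three questions to put to the saddle point. How long is the new bond there? How far has each bond moved? Does charge shift between the two ends as they meet?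

Take the length. The optimised structures have a C5-C4 distance of 2.39 Å at the transition state and then a C5-C4 distance of 1.51 Å at the product end of the path. Now for the bond orders. By bond order is meant the Wiberg bond order in the IAO basis, by charge the IAO charge, at B3LYP-D3(BJ)/def2-SVP. C5-C4 stands at 28% of its change in bond order at the transition state, with C5-C4 with a bond order of 0.33. Along the chain you find C5-N3 with a bond order of 1.98, N2-C8 with a bond order of 1.35 and C8-C4 with a bond order of 1.56. The link between the two nitrogens shows N2-N3 with a bond order of 1.35.

And the charges on the two ends? Begin with C5 with a charge of 0.06 e at the reactant end of the path and C4 with a charge of -0.37 e. Then set beside them C5 with a charge of 0.06 e at the transition state and C4 with a charge of -0.37 e.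

Where does all this place the saddle point between reactant and product? The transition state is early, and along the path the bonds change in one stage.

How high is the climb? The level is PBE0-D3(BJ)/def2-TZVP//B3LYP-D3(BJ)/def2-SVP in the gas phase and the energies are given in free energy (harmonic, 1 M), unless something else is named; a barrier is counted from the reactant at its lowest located minimum. The calculation gives a barrier in free energy (harmonic, 1 M) above the reactant at its lowest located minimum at PBE0-D3(BJ)/def2-TZVP//B3LYP-D3(BJ)/def2-SVP in the gas phase that comes to 17.6 kcal/mol. And where does the step end? Here you arrive at a reaction energy in free energy (harmonic, 1 M) between the separate, relaxed molecules of the two sides at PBE0-D3(BJ)/def2-TZVP//B3LYP-D3(BJ)/def2-SVP in the gas phase that comes to -39.9 kcal/mol.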